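`Nc1[cH:2][cH:3][c:1](O)[nH:9]1`

Student: How high is the barrier for moving H2 from C2 to C3 in this ring, and what does each level of theory make of it?

Start with the drawn structures. The reactant `Nc1[cH:2][cH:3][c:1](O)[nH:9]1` is a five-membered ring of four carbon atoms and N9. N9 carries its own hydrogen. C1 is bonded to N9 and bears the hydroxyl group. C3 sits next to C1 and holds one hydrogen. C2 is the neighbour of C3 and holds H2. The fourth carbon bears the amino group and links C2 back to N9.

Now the product, `NC1=[C-:2][CH2:3][C+:1](O)[NH:9]1`. C2-H2 breaks and C3-H2 forms, so the hydrogen shifts between two adjacent ring carbons. C3 becomes a methylene carbon. C2 is drawn with a negative formal charge and C1 with a positive one, beside its hydroxyl group and N9.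

The saddle point and the minima on both sides were optimised at B3LYP-D3(BJ)/def2-SVP. Every other level is a single point on those structures. Before any energy, the convention: barriers are counted from the minimum at the reactant end of the path; unless something else is named they are given in electronic energy, in the gas phase, at B3LYP-D3(BJ)/def2-SVP.

How high is the saddle point, and where does the product end lie? For the hydrogen shift the calculation finds a barrier of 80.5 kcal/mol in electronic energy above the minimum at the reactant end of the path at B3LYP-D3(BJ)/def2-SVP in the gas phase. The product end comes with a reaction energy in electronic energy between the minima at the two ends of the path at B3LYP-D3(BJ)/def2-SVP in the gas phase that comes to 68.6 kcal/mol.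

What does the next level give? It yields a barrier of 79.7 kcal/mol in electronic energy above the minimum at the reactant end of the path at M06-2X/def2-TZVP//B3LYP-D3(BJ)/def2-SVP in the gas phase, and going from B3LYP-D3(BJ)/def2-SVP to M06-2X/def2-TZVP//B3LYP-D3(BJ)/def2-SVP, in electronic energy in the gas phase, moves the barrier, counted from the minimum at the reactant end of the path, by 0.8 kcal/mol, which counts as about the same. For the step as a whole there is a reaction energy in electronic energy between the minima at the two ends of the path at M06-2X/def2-TZVP//B3LYP-D3(BJ)/def2-SVP in the gas phase that comes to 67.1 kcal/mol.

And the third level? Here the computed result is a barrier of 78.9 kcal/mol in electronic energy above the minimum at the reactant end of the path at ωB97M-V/def2-TZVP//B3LYP-D3(BJ)/def2-SVP in the gas phase. Beside it stands a reaction energy in electronic energy between the minima at the two ends of the path at ωB97M-V/def2-TZVP//B3LYP-D3(BJ)/def2-SVP in the gas phase that comes to 64.9 kcal/mol. As for the shift, going from B3LYP-D3(BJ)/def2-SVP to ωB97M-V/def2-TZVP//B3LYP-D3(BJ)/def2-SVP, in electronic energy in the gas phase, lowers the barrier, counted from the minimum at the reactant end of the path, by 1.6 kcal/mol.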